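`Clc1ccc([CH:7]=[N+:9]=[N-:4])cc1.FC(F)[C:2]#[CH:3]>>FC(F)[C:2]1=[CH:3][N:4]=[N:9][C@H:7]1c1ccc(Cl)cc1`

`[CH2:7]=[N+:9]=[N-:4].FC(F)[C:2]#[CH:3]>>FC(F)[C:2]1=[CH:3][N:4]=[N:9][CH2:7]1`

The two reactions drawn here belong to one class: read from left to right, each is a 1,3-dipolar cycloaddition of a diazo compound to an alkyne.

The single change between the two structures is the group on C7: the 4-chlorophenyl member has a 4-chlorophenyl ring there, the hydrogen member a hydrogen atom. C7 acquires a new bond in each reaction, and the changed group stands directly on that reacting atom. Within the ring of the 4-chlorophenyl member, the chlorine occupies the position para to the attachment to C7. The diazo compound of the 4-chlorophenyl member is (4-chlorophenyl)diazomethane; that of the hydrogen member is diazomethane. Each has the chain C7-N9-N4, with C7 doubly bonded to N9, a formal positive charge on N9 and a formal negative charge on the terminal N4. The partner is the same in both reactions: a terminal alkyne whose triple bond joins C2, which carries a difluoromethyl group, to C3, which carries a hydrogen atom.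

Two bonds form, C7-C2 and N4-C3, and the drawing shows no bond that breaks. C7-N9 drops to a single bond, and C2-C3 drops to a double bond. Each product is a five-membered ring of C7, C2, C3, N4 and N9, with double bonds at C2-C3 and N4-N9. C7 is its one saturated ring atom: a methylene carbon in the hydrogen member, and in the 4-chlorophenyl member a stereocentre bearing the 4-chlorophenyl ring and one hydrogen atom, drawn as a single enantiomer.

The kind of energy and the medium stay the same throughout: electronic energy, in the gas phase; the energies at both levels rest on the geometries optimised at B3LYP-D3(BJ)/def2-SVP; the two barriers have the same kind of zero: the separated molecules; at 1.0 kcal/mol or less a gap counts as too close to call.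

The barriers at M06-2X/def2-TZVP are 13.0 kcal/mol for the 4-chlorophenyl member and 11.5 kcal/mol for the hydrogen member: the hydrogen member has the lower barrier, by 1.5 kcal/mol.

The 4-chlorophenyl member comes to a barrier of 11.3 kcal/mol at ωB97M-V/def2-TZVP, the hydrogen member to one of 10.7 kcal/mol: 0.6 kcal/mol apart, and so too close to call.

Set against M06-2X/def2-TZVP, ωB97M-V/def2-TZVP moves the 4-chlorophenyl member's barrier by -1.7 kcal/mol and the hydrogen member's by -0.8 kcal/mol; the gap, the hydrogen member's barrier less the 4-chlorophenyl member's, goes from -1.5 kcal/mol to -0.6 kcal/mol: a move of 0.9 kcal/mol.

For the 329 pairs counted in this class, which 315 reactions make up, the same change of level moves a barrier by 1.7 kcal/mol in the median and a pair's gap by 0.2 kcal/mol, sizes without sign; eight of ten gaps move by 0.5 kcal/mol or less; counted over the 252 pairs whose gap is called at M06-2X/def2-TZVP: the same order at ωB97M-V/def2-TZVP in 239, the other order in none, too close to call in 13; this pair is among those counted.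

If a further pair of this class is in question, what the gap is at M06-2X/def2-TZVP serves as the estimate at ωB97M-V/def2-TZVP, and eight of ten stay within 0.5 kcal/mol of that; the barriers themselves move at least twice as far: 1.7 kcal/mol in the median against 0.2 kcal/mol; the 0.5 kcal/mol comes from the spread of the gaps' moves and says nothing of the error of either level.

Here the gap moves by 0.9 kcal/mol, which is beyond the allowance of 0.5 kcal/mol; the order of the two is called at M06-2X/def2-TZVP and too close to call at ωB97M-V/def2-TZVP.

How often such an estimate holds was counted on some computed cases of the class; for further cases it may hold less often.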